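`C=C/[CH:1]=[N+:8](/C)[CH2-:9].CO[C:5]#[C:6]C>>C=C[C@@H:1]1[N:8](C)[CH2:9][C:5](OC)=[C:6]1C`

`C=C/[CH:1]=[N+:8](/C)[CH2-:9].C[C:6]#[C:5]C(F)(F)F>>C=C[C@@H:1]1[N:8](C)[CH2:9][C:5](C(F)(F)F)=[C:6]1C`

The two reactions shown share their class: either one, taken from left to right as drawn, is a 1,3-dipolar cycloaddition of an azomethine ylide to an alkyne.

One group separates the two structures: the methoxy member has a methoxy group on C5 of its alkyne, and the trifluoromethyl member has a trifluoromethyl group on that atom. The left-hand side of each reaction holds two molecules. One is the same azomethine ylide in both members, with a vinyl group on C1, a methyl group on N8, a double bond C1-N8, a positive formal charge on N8 and a negative one on the methylene carbon C9. The other is the alkyne, with its triple bond between C5 and C6 and a methyl group on C6. The right-hand side of each reaction is one neutral molecule with a ring of five atoms: N8, C1, C6, C5 and C9. It has two bonds that the left-hand side lacks, C1-C6 and C9-C5. On this side C5-C6 is a double bond, C1-N8 is a single bond, and the two formal charges are gone. The changed group stands directly on C5 on both sides, an alkyne carbon on the left and a ring carbon on the right, and C5 is an atom whose bonds change.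

The reaction energies compared are electronic ones, from the single level B3LYP-D3(BJ)/def2-SVP; one definition serves both members: right-hand side less left-hand side, taken between the separate, relaxed molecules of the two sides; lower means further towards the negative; at 1.0 kcal/mol or less apart, two reaction energies are too close to call; reactants and products keep their gas-phase structures, and the solvent model is applied to these in a single-point calculation.

In the gas phase, -83.4 kcal/mol is computed as the reaction energy of the methoxy member, -81.2 kcal/mol as that of the trifluoromethyl member; the methoxy member's reaction energy is the lower of the two, by 2.2 kcal/mol.

In a conductor-like polarizable continuum model of acetonitrile the reaction energy of the methoxy member is -79.4 kcal/mol and that of the trifluoromethyl member -77.1 kcal/mol; the two differ by 2.3 kcal/mol, with the methoxy member the lower.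

Run the trifluoromethyl member's reaction forwards and the methoxy member's backwards, on paper: the energy of that exchange is the trifluoromethyl member's reaction energy less the methoxy member's.

The step from the gas phase to the conductor-like model of acetonitrile changes the reaction energy of the methoxy member by +4.0 kcal/mol and that of the trifluoromethyl member by +4.1 kcal/mol: the difference goes from +2.2 kcal/mol to +2.3 kcal/mol, a change of 0.1 kcal/mol.

In this class, where 545 pairs of 374 reactions are counted, 0.8 kcal/mol is the median size of a difference's change, 4.2 kcal/mol that of a reaction energy's shift; in eight pairs out of ten the change is 1.5 kcal/mol or less; 468 pairs can be ranked in the gas phase, and in the conductor-like model of acetonitrile the ranking is unchanged in 444, reversed in none and lost, as too close, in 24; that count includes this pair.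

In the case of one more pair from this class, the difference in the conductor-like model of acetonitrile can be put equal to the one in the gas phase, a rule that is off by 1.5 kcal/mol or less eight times out of ten; of the 468 ranked pairs the ranking survives in 444; the 0.8 kcal/mol of a difference compares with 4.2 kcal/mol for a reaction energy on its own: at least double; the accuracy of the continuum model is not what these counts test.

Held against that rule, this pair's difference changes by 0.1 kcal/mol, within the rule's 1.5 kcal/mol; in the gas phase as in the conductor-like model of acetonitrile, the lower reaction energy belongs to the methoxy member.

How often such an estimate holds was counted on some computed cases of the class; for further cases it may hold less often.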